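In `Fc1ccccc1[C@@H:5]([CH3:4])[O:2][CH:6]=[O:8]>>Fc1ccccc1[CH:5]=[CH2:4].[O:2]=[CH:6][OH:8]`, H4-O8 forms. In the same step, H4-C4 and C5-O2 break. The step drawn here, read from left to right, is an ester pyrolysis (syn elimination of an acid from a carboxylic or carbonic ester). The reactant `[CH3:4][C@@H:5]([O:2][CH:6]=[O:8])c1ccccc1F` is a formate ester, in which O2 links the formyl carbon C6 to the benzylic carbon C5. C5 is a stereocentre and bears four different groups: one hydrogen, the methyl carbon C4, the ester oxygen O2 and a benzene ring. That ring has six carbons and carries one fluorine, on the ring carbon next to the one bonded to C5. C4 bears three hydrogens, and H4 is one of them. C6 bears one hydrogen, a single bond to O2 and a double bond to the carbonyl oxygen O8. The atoms O8, C6, O2, C5, C4 and H4 form an open chain of five bonds as drawn, and H4 passes from C4 at one end to O8 at the other. At the saddle point these reacting atoms form a ring of six atoms. C4-C5 rises to a double bond, O2-C6 rises to a double bond, and C6-O8 drops to a single bond. No bond of the benzene ring and no bond to fluorine stands among the changes. The products are the styrene `[CH2:4]=[CH:5]c1ccccc1F`, with a methylene end at C4 and one hydrogen left on C5, and formic acid `[O:2]=[CH:6][OH:8]`, with the former H4 on O8. Gas phase, electronic energies, barriers from the reactant at its lowest located minimum; the geometries come from B3LYP-D3(BJ)/def2-SVP. 52.6 kcal/mol at M06-2X/def2-TZVP, 49.6 kcal/mol at ωB97M-V/def2-TZVP: this step's barrier moves by -3.0 kcal/mol between the two. Its class, 202 steps computed alike, has a median of -2.5 kcal/mol for that change, with eight of ten from -2.8 kcal/mol to -1.6 kcal/mol: this step lies under the lower end of that span. Add the class's median to a barrier at M06-2X/def2-TZVP: in eight of ten or more of these steps the sum lay within 0.9 kcal/mol of the barrier at ωB97M-V/def2-TZVP; on a next step of the class allow for as much. This step's own sum, 50.1 kcal/mol, misses its barrier at ωB97M-V/def2-TZVP by 0.5 kcal/mol: within the allowance; that allowance is the span's longer side: a step can lie beyond the nearer end of the span and within the allowance; without the median added the miss is 3.0 kcal/mol; this step is itself among the 202 steps counted.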